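`C[N:3]1[C:8](=[O:5])[C:9](=[O:4])[CH:10]=[C:7]1c1ncco1`

The reactant is a ring of five atoms: N3, C8, C9, C10 and C7. N3 carries a methyl group. C8 and C9 are neighbouring carbonyl carbons, bearing O5 and O4. C10 carries a hydrogen and is double-bonded to C7, and C7 carries an oxazole ring.

What happens to this ring? The reaction as drawn is `C[N:3]1[C:8](=[O:5])[C:9](=[O:4])[CH:10]=[C:7]1c1ncco1>>C/[N:3]=[C:7](\c1ncco1)[CH:10]=[C:9]=[O:4].[C-:8]#[O+:5]`.

As drawn, from left to right, this step is a loss of carbon monoxide from a pyrrole-2,3-dione to an imidoylketene.

Two bonds break, N3-C8 and C8-C9, and C8 leaves with O5. In the open chain, N3-C7 rises to a double bond, C9-C10 rises to a double bond, and C10-C7 drops to a single bond.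

What could one foresee from these structures? The forecaster reasoned that the adjacent carbonyls and the ring would leave both breaking bonds weak. It reasoned that the methyl group and the oxazole ring should ease the saddle point. The forecaster argued that two sigma bonds breaking in one step would still exact a price. The forecaster expected the triple bond of carbon monoxide and the new double bonds to repay the broken bonds only in part. It reasoned that the products would end above the reactant in electronic energy.

How high is the saddle point? What follows is electronic energy at ωB97M-V/def2-TZVP on geometries from B3LYP-D3(BJ)/def2-SVP in the gas phase wherever nothing else is named, with each barrier counted from the reactant at its lowest located minimum.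

The calculation finds a 43.5 kcal/mol barrier in electronic energy above the reactant at its lowest located minimum at ωB97M-V/def2-TZVP//B3LYP-D3(BJ)/def2-SVP in the gas phase.

The blind forecast of 36.0 kcal/mol for the barrier in electronic energy above the reactant at its lowest located minimum at ωB97M-V/def2-TZVP//B3LYP-D3(BJ)/def2-SVP in the gas phase came out 7.5 kcal/mol too low.

What becomes of that figure in other kinds of energy? The first step away from the bare energy brings a 39.9 kcal/mol barrier in electronic energy with zero-point energy above the reactant at its lowest located minimum at ωB97M-V/def2-TZVP//B3LYP-D3(BJ)/def2-SVP in the gas phase.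

The next kind of energy gives a 40.7 kcal/mol barrier in enthalpy above the reactant at its lowest located minimum at ωB97M-V/def2-TZVP//B3LYP-D3(BJ)/def2-SVP in the gas phase.

The free energy of activation is the free-energy difference between the saddle point and the reactant, the quantity that governs the rate of the step.

Its value here is a 38.3 kcal/mol barrier in free energy (harmonic, 1 atm) above the reactant at its lowest located minimum at ωB97M-V/def2-TZVP//B3LYP-D3(BJ)/def2-SVP in the gas phase.

The other treatment of the low modes gives a 38.8 kcal/mol barrier in free energy (low modes after Grimme, 1 atm) above the reactant at its lowest located minimum at ωB97M-V/def2-TZVP//B3LYP-D3(BJ)/def2-SVP in the gas phase.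

A change of standard state gives a 38.3 kcal/mol barrier in free energy (harmonic, 1 M) above the reactant at its lowest located minimum at ωB97M-V/def2-TZVP//B3LYP-D3(BJ)/def2-SVP in the gas phase and a 38.8 kcal/mol barrier in free energy (low modes after Grimme, 1 M) above the reactant at its lowest located minimum at ωB97M-V/def2-TZVP//B3LYP-D3(BJ)/def2-SVP in the gas phase.

Going from electronic energy to free energy (harmonic, 1 atm) at B3LYP-D3(BJ)/def2-SVP in the gas phase lowers the barrier, counted from the reactant at its lowest located minimum, by 5.2 kcal/mol.

What does the choice of level do? Side by side, the barrier in electronic energy above the reactant at its lowest located minimum in the gas phase, always with the saddle point and the minima on both sides as optimised at B3LYP-D3(BJ)/def2-SVP, comes to 45.5 kcal/mol at B3LYP-D3(BJ)/def2-SVP, 41.1 kcal/mol at B3LYP-D3(BJ)/def2-TZVP, 51.2 kcal/mol at ωB97X-D/def2-SVP, 46.6 kcal/mol at ωB97X-D/def2-TZVP and 43.5 kcal/mol at ωB97M-V/def2-TZVP.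

Set against B3LYP-D3(BJ)/def2-SVP, B3LYP-D3(BJ)/def2-TZVP//B3LYP-D3(BJ)/def2-SVP lowers the barrier, counted from the reactant at its lowest located minimum, by 4.4 kcal/mol, both in electronic energy in the gas phase, and set against B3LYP-D3(BJ)/def2-SVP, ωB97X-D/def2-SVP//B3LYP-D3(BJ)/def2-SVP raises the barrier, counted from the reactant at its lowest located minimum, by 5.7 kcal/mol, both in electronic energy in the gas phase.

Set against B3LYP-D3(BJ)/def2-SVP, ωB97X-D/def2-TZVP//B3LYP-D3(BJ)/def2-SVP raises the barrier, counted from the reactant at its lowest located minimum, by 1.1 kcal/mol, both in electronic energy in the gas phase.

The medium comes last.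

Going from the gas phase to a conductor-like polarizable continuum model of acetonitrile at B3LYP-D3(BJ)/def2-SVP, in electronic energy, raises the barrier, counted from the reactant at its lowest located minimum, by 4.8 kcal/mol, and going from the gas phase to the SMD (solvation model based on density) continuum model of acetonitrile at B3LYP-D3(BJ)/def2-SVP, in electronic energy, raises the barrier, counted from the reactant at its lowest located minimum, by 6.5 kcal/mol.

Going from the gas phase to a conductor-like polarizable continuum model of toluene at B3LYP-D3(BJ)/def2-SVP, in electronic energy, raises the barrier, counted from the reactant at its lowest located minimum, by 2.6 kcal/mol, and going from the gas phase to the SMD (solvation model based on density) continuum model of toluene at B3LYP-D3(BJ)/def2-SVP, in electronic energy, raises the barrier, counted from the reactant at its lowest located minimum, by 4.3 kcal/mol.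

Where does the step lead? The path has a reaction energy in electronic energy between the minima at the two ends of the path at ωB97M-V/def2-TZVP//B3LYP-D3(BJ)/def2-SVP in the gas phase that comes to 29.1 kcal/mol.

The path also has a reaction energy in electronic energy between the minima at the two ends of the path at B3LYP-D3(BJ)/def2-SVP in the gas phase that comes to 38.2 kcal/mol.

The fragments show a reaction energy in electronic energy between the separate, relaxed molecules of the two sides at ωB97M-V/def2-TZVP//B3LYP-D3(BJ)/def2-SVP in the gas phase that comes to 30.9 kcal/mol.

The blind forecast of 10.0 kcal/mol for the reaction energy in electronic energy between the separate, relaxed molecules of the two sides at ωB97M-V/def2-TZVP//B3LYP-D3(BJ)/def2-SVP in the gas phase came out 20.9 kcal/mol too low.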